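`C[Si](C)(C)[N:2]=[N+:1]=[N-:4].N#C[C:8]#[C:7]C#N>>C[Si](C)(C)[n:2]1[n:1][n:4][c:7](C#N)[c:8]1C#N`

`C[Si](C)(C)C[N:2]=[N+:1]=[N-:4].N#C[C:8]#[C:7]C#N>>C[Si](C)(C)C[n:2]1[n:1][n:4][c:7](C#N)[c:8]1C#N`

The two reactions drawn here belong to one class: read from left to right, each is a 1,3-dipolar cycloaddition of an azide to an alkyne.

The single change between the two structures is the group on N2. The trimethylsilyl member has a trimethylsilyl group there, with silicon bonded directly to N2, and the (trimethylsilyl)methyl member has a (trimethylsilyl)methyl group, with a methylene carbon between silicon and N2. Everything else in the two drawings is the same. Each azide is a chain of three nitrogens: N2 carries the group, N1 in the centre has a formal positive charge, and N4 at the end has a formal negative charge. The partner in both reactions is an alkyne with a cyano group on each of its two carbons, C7 and C8. Two bonds form, N2-C8 and N4-C7, and none breaks as drawn. The changed group therefore stands directly on an atom that gains a bond. C8-C7, drawn as a triple bond in the alkyne, is a ring bond in the product. Each product is a triazole, a five-membered ring of three nitrogens and two carbons. It has a cyano group on each ring carbon and keeps the group from the azide on a ring nitrogen.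

All barriers here are electronic energies in the gas phase; the energies at both levels rest on the geometries optimised at B3LYP-D3(BJ)/def2-SVP; for either member a barrier is the height above the separated molecules; at 1.0 kcal/mol or less a gap counts as too close to call.

The barriers at B3LYP-D3(BJ)/def2-SVP are 11.0 kcal/mol for the trimethylsilyl member and 8.1 kcal/mol for the (trimethylsilyl)methyl member: the (trimethylsilyl)methyl member has the lower barrier, by 2.9 kcal/mol.

The trimethylsilyl member comes to a barrier of 15.1 kcal/mol at ωB97M-V/def2-TZVP, the (trimethylsilyl)methyl member to one of 12.4 kcal/mol; the gap is 2.7 kcal/mol, and the lower barrier is the (trimethylsilyl)methyl member's.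

The trimethylsilyl member's barrier moves by +4.1 kcal/mol from B3LYP-D3(BJ)/def2-SVP to ωB97M-V/def2-TZVP, the (trimethylsilyl)methyl member's by +4.3 kcal/mol; the gap between the two, counted as the (trimethylsilyl)methyl member's barrier less the trimethylsilyl member's, changes from -2.9 kcal/mol to -2.7 kcal/mol, by 0.2 kcal/mol.

Over 510 counted pairs, made of 385 reactions of this class, barriers move by 6.0 kcal/mol in the median, gaps by 0.3 kcal/mol, each taken without its sign; in eight of ten pairs the gap moves by 0.7 kcal/mol at most; among the 267 pairs with a called gap at B3LYP-D3(BJ)/def2-SVP the order is the same at ωB97M-V/def2-TZVP for 231, the other way round for 1 and too close to call for 35; this pair is one of those counted.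

When a further pair of the class is taken up, the gap at ωB97M-V/def2-TZVP is usually found within 0.7 kcal/mol of the gap at B3LYP-D3(BJ)/def2-SVP; a single barrier is another matter: its median move, 6.0 kcal/mol, is at least twice the gap's, 0.3 kcal/mol; none of these numbers says how accurate either level is.

The gap of this pair moves by 0.2 kcal/mol, which lies within the 0.7 kcal/mol that covers eight cases of ten; the (trimethylsilyl)methyl member has the lower barrier at B3LYP-D3(BJ)/def2-SVP and at ωB97M-V/def2-TZVP alike: the order holds.

How often such an estimate holds was counted on some computed cases of the class; for further cases it may hold less often.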